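`[CH2:1]=[CH:6][CH:4]=[CH2:3].Fc1cc(F)cc(C[CH:7]=[O:2])c1`

Question: how high is the barrier of this step, and what does that number depend on?

The first molecule is a chain of four carbons with a methylene end at C1, another at C3, and C6 and C4 between them. The second carries an aldehyde group, C7 and O2, and C7 bears a methylene that links it to a phenyl ring with two fluorines. No further group sits on C1, C3 or O2. The step as drawn is `[CH2:1]=[CH:6][CH:4]=[CH2:3].Fc1cc(F)cc(C[CH:7]=[O:2])c1>>Fc1cc(F)cc(C[C@@H:7]2[CH2:1][CH:6]=[CH:4][CH2:3][O:2]2)c1`. As drawn, from left to right, this step is a hetero-Diels-Alder reaction of a diene with a heterodienophile. C1-C7 forms, C3-O2 forms, and the product holds a ring of six atoms. C6-C4 rises to a double bond. C1-C6 drops to a single bond, C4-C3 drops to a single bond and C7-O2 drops to a single bond.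

How high should such a barrier be? The forecaster reasoned that the methylene would keep the difluorophenyl ring from conjugating with the carbonyl, and that its inductive pull would be mild. It reasoned that the plain diene and the unactivated aldehyde would be a poor electronic match. It thought the strong carbonyl pi bond would add to that mismatch, so the barrier should stand above that of the all-carbon parent reaction. The forecaster argued that a carbonyl pi bond would give less on becoming a carbon-oxygen sigma bond than in the all-carbon case. It expected an exothermic step, but the release should be moderate.

Now the barrier. The level is ωB97M-V/def2-TZVP//B3LYP-D3(BJ)/def2-SVP in the gas phase, the energies are given in electronic energy and a barrier is counted from the separated molecules, unless something else is named. The calculation gives the step a barrier that comes to 24.3 kcal/mol above the separated molecules, in electronic energy at ωB97M-V/def2-TZVP//B3LYP-D3(BJ)/def2-SVP in the gas phase. The blind forecast of 27.0 kcal/mol for the barrier in electronic energy above the separated molecules at ωB97M-V/def2-TZVP//B3LYP-D3(BJ)/def2-SVP in the gas phase was 2.7 kcal/mol too high.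

Next comes the starting point of the count. The complex of the two partners makes a second zero, and the same saddle point carries a barrier that comes to 25.7 kcal/mol above the complex of the two partners, in electronic energy at ωB97M-V/def2-TZVP//B3LYP-D3(BJ)/def2-SVP in the gas phase. Counted from the complex of the two partners the barrier in electronic energy at B3LYP-D3(BJ)/def2-SVP in the gas phase is 3.0 kcal/mol higher than counted from the separated molecules. Keep basis-set superposition in mind: with a double-zeta basis, partners that sit close use each other's basis functions, so the complex and the saddle point both come out a few kcal/mol too low relative to the separated molecules.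

The other thing to vary here is the level of theory. Across the methods, with the saddle point and the minima on both sides kept as optimised at B3LYP-D3(BJ)/def2-SVP, the barrier in electronic energy above the separated molecules in the gas phase comes to 18.4 kcal/mol at B3LYP-D3(BJ)/def2-SVP, 17.2 kcal/mol at B3LYP-D3(BJ)/6-31G(d), 16.5 kcal/mol at PBE0-D3(BJ)/def2-SVP, 19.3 kcal/mol at PBE0-D3(BJ)/def2-TZVP and 24.3 kcal/mol at ωB97M-V/def2-TZVP. Set against the level of the geometries, going from B3LYP-D3(BJ)/def2-SVP to B3LYP-D3(BJ)/6-31G(d)//B3LYP-D3(BJ)/def2-SVP, in electronic energy in the gas phase, lowers the barrier, counted from the separated molecules, by 1.2 kcal/mol. In the same comparison, going from B3LYP-D3(BJ)/def2-SVP to PBE0-D3(BJ)/def2-SVP//B3LYP-D3(BJ)/def2-SVP, in electronic energy in the gas phase, lowers the barrier, counted from the separated molecules, by 1.9 kcal/mol. The third comparison runs alike: going from B3LYP-D3(BJ)/def2-SVP to PBE0-D3(BJ)/def2-TZVP//B3LYP-D3(BJ)/def2-SVP, in electronic energy in the gas phase, moves the barrier, counted from the separated molecules, by 0.9 kcal/mol: the two values count as about the same.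

What remains is where the step leads. The step ends with a -29.2 kcal/mol reaction energy between the separate, relaxed molecules of the two sides, in electronic energy at ωB97M-V/def2-TZVP//B3LYP-D3(BJ)/def2-SVP in the gas phase. The blind forecast of -19.0 kcal/mol for the reaction energy in electronic energy between the separate, relaxed molecules of the two sides at ωB97M-V/def2-TZVP//B3LYP-D3(BJ)/def2-SVP in the gas phase was 10.2 kcal/mol too high. The path itself has a -27.8 kcal/mol reaction energy between the minima at the two ends of the path, in electronic energy at ωB97M-V/def2-TZVP//B3LYP-D3(BJ)/def2-SVP in the gas phase. The same path also shows a -25.8 kcal/mol reaction energy between the minima at the two ends of the path, in electronic energy at B3LYP-D3(BJ)/def2-SVP in the gas phase.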